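Reminder for later, reading the groups off the drawing: in the oxime `CC/[CH:7]=[N:8]\O`, C7 carries an ethyl group and one hydrogen, and N8 carries a hydroxyl group, drawn on the same side of the double bond as the ethyl group. In acetaldehyde `C[CH:3]=O`, C3 carries a methyl group, a doubly bonded oxygen and the aldehyde hydrogen H3. The whole step as drawn: `CC/[CH:7]=[N:8]\O.C[CH:3]=O>>CC[CH2:7][N:8](O)[C:3](C)=O`. The class of this step gathers steps that start from two molecules, drawn from a public data set and recomputed alike, in each of which, as here, a carbon-hydrogen bond forms, a carbon-nitrogen bond forms, a carbon-hydrogen bond breaks and a carbon-nitrogen double bond becomes a single bond. Of a structure only the changing bonds, and which of them have an atom in common, decide on membership; 9 non-hydrogen atoms is the largest member's size. Each partner brings one reacting bond: C7-N8 from the oxime, C3-H3 from the aldehyde. H3 is the atom that changes partners: C3-H3 breaks and C7-H3 forms. In the same step N8-C3 forms, and C7-N8 drops to a single bond. At the saddle point the reacting atoms form a ring of four atoms, running C7, H3, C3, N8. The product `CC[CH2:7][N:8](O)[C:3](C)=O` is a hydroxamic acid: C3 is now an amide carbonyl carbon bearing its methyl group and N8; N8 bears hydroxyl, acetyl and propyl groups; C7 is a methylene carbon with two hydrogens, one of them the former H3. Geometries from B3LYP-D3(BJ)/def2-SVP; on them electronic energies in the gas phase, barriers from the separated molecules. This step's barrier is 52.8 kcal/mol at B3LYP/def2-SVP and 47.6 kcal/mol at B3LYP-D3(BJ)/def2-SVP: it moves by -5.2 kcal/mol. Among the 32 steps of its class computed alike the median move is -4.7 kcal/mol; between -5.8 kcal/mol and -3.5 kcal/mol lie eight of ten: this step lies inside that span. For a next step of this class computed alike, add the class's median to its barrier at B3LYP/def2-SVP and allow 1.2 kcal/mol either way for the barrier at B3LYP-D3(BJ)/def2-SVP: it held in eight of ten or more of these steps. Left as it stands, this step's 52.8 kcal/mol at B3LYP/def2-SVP lies 5.2 kcal/mol from its barrier at B3LYP-D3(BJ)/def2-SVP; once the median is added the distance is 0.5 kcal/mol (the sum: 48.1 kcal/mol): within the allowance. This step is one of the 32 steps counted.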